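Bonds to make and break in `CC[S+:4]([CH2:9][CH3:8])[CH-:7]c1ccoc1>>[CH2:8]=[CH2:9].CC[S:4][CH2:7]c1ccoc1`: H8-C7 forms, H8-C8 breaks, C9-S4 breaks. H8 moves from C8 to C7 in the same step, S4 parts from C9, and the C8-C9 unit leaves as `C=C`, while S4 stays on C7 in the neutral `CC[S:4][CH2:7]c1ccoc1`. Drawn charges: plus on S4, minus on C7, and neither is left in the products.

Now the one change. The group on C7 is a 3-furyl ring in `CC[S+:4]([CH-:7]c1ccoc1)[CH2:9][CH3:8]` and an isobutyl chain in `CC[S+:4]([CH-:7]CC(C)C)[CH2:9][CH3:8]`; everything else is identical. The varied group sits directly on a reacting atom: C7 receives H8, and C7 is bonded to S4. What does this swap do to the barrier? And where does it show at the transition state: in H8-C7, at the group's own carbon, in H8-C8, or in C9-S4, one atom further on?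

The level is ωB97M-V/def2-TZVP//B3LYP-D3(BJ)/def2-SVP in the gas phase, the energies are given in electronic energy and a barrier is counted from the reactant at its lowest located minimum, unless something else is named. On the barrier itself, from the isobutyl member to the 3-furyl member the barrier in electronic energy above the reactant at its lowest located minimum at ωB97M-V/def2-TZVP//B3LYP-D3(BJ)/def2-SVP in the gas phase goes up by 4.4 kcal/mol, from 20.3 kcal/mol to 24.7 kcal/mol.

Bookkeeping for the saddle points: the charges are IAO charges and the bond orders are of Wiberg's kind, in the IAO basis, at B3LYP-D3(BJ)/def2-SVP. Start at the carbon with the group, where H8 arrives. H8-C7 at the transition state of the 3-furyl member, 1.65 Å, is shorter than that bond at the transition state of the isobutyl member, 1.69 Å. And the bond H8 is leaving, H8-C8? The two members are about the same in the H8-C8 distance, the charge on H8, the charge on C8 and the charge on C9, all at the transition state. Then S4 and its bond to C9. C9-S4 at the transition state of the 3-furyl member, 2.43 Å, is longer than that bond at the transition state of the isobutyl member, 2.36 Å.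

How far has each bond come within a member? At the transition state of the 3-furyl member, C9-S4 is further along than H8-C7, and at the transition state of the 3-furyl member, C9-S4 is further along than H8-C8. C9-S4 is further along than H8-C7 at the transition state of the isobutyl member, and at the transition state of the isobutyl member, C9-S4 is further along than H8-C8. For the two bonds to H8, at the transition state of the 3-furyl member, H8-C8 and H8-C7 are about equally far along, and H8-C8 and H8-C7 are about equally far along at the transition state of the isobutyl member. On the position along the path, the transition state is early in both members.

Now the drawn minus and plus, on C7 and S4. The charge on C7 at the transition state of the isobutyl member, -0.46 e, is more negative than that at the transition state of the 3-furyl member, -0.42 e, and the charge on S4 at the transition state of the 3-furyl member, 0.40 e, is more negative than that at the transition state of the isobutyl member, 0.43 e.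

Where the step ends, the reaction energy in electronic energy between the separate, relaxed molecules of the two sides at ωB97M-V/def2-TZVP//B3LYP-D3(BJ)/def2-SVP in the gas phase for the isobutyl member, -25.9 kcal/mol, is lower than that for the 3-furyl member, -20.5 kcal/mol.

And the C9-S4 distance at the transition state, does it go with the barrier in this pair?

In this pair the lower barrier in electronic energy above the reactant at its lowest located minimum at ωB97M-V/def2-TZVP//B3LYP-D3(BJ)/def2-SVP in the gas phase goes with the shorter C9-S4 distance at the transition state.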